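Read as drawn, `CCOC(=O)/[C:6]([CH:2]=[CH2:1])=[CH:7]/[C:9](C)=[C:8]=O>>CCOC(=O)[C:6]1=[CH:2][CH2:1][C:8](=O)[C:9](C)=[CH:7]1` has a terminal methylene carbon, C1, at one end of an open carbon chain and a ketene carbon, C8, at the other. The step drawn here, read from left to right, is a six-electron ring closure of a dienylketene to a cyclohexa-2,4-dienone. In the reactant, C8 carries the oxygen through a carbon-oxygen double bond and is doubly bonded to C9, which bears a methyl group. C9 is singly bonded to C7, a carbon with one hydrogen. C7 is doubly bonded to C6, and C6 carries the ethyl ester group. C6 is singly bonded to C2, a carbon with one hydrogen, and C2 is doubly bonded to C1. The bond C8-C1 forms, and it is the one new bond between the chain ends. C8-C9 drops to a single bond. C7-C6 drops to a single bond. C2-C1 drops to a single bond. C9-C7 rises to a double bond. C6-C2 rises to a double bond. The product holds a six-membered carbon ring. In that ring C8 is a ketone carbon bonded to the methylene carbon C1, the methyl group stands on C9 and the ester group on C6. Both barriers count from the minimum at the reactant end of the path, at B3LYP-D3(BJ)/def2-SVP, with geometries and harmonic frequencies of that level, as an ideal gas at 298.15 K and 1 atm; in this class one molecule passes through the saddle point. From electronic to Gibbs free energy a barrier adds three changes: zero-point energy, thermal enthalpy, and entropy times minus the temperature. This step's barrier: 5.2 kcal/mol in electronic energy, 5.7 kcal/mol in free energy; the correction is +0.5 kcal/mol. One molecule keeps its translation and nearly all its rotation: the entropy term alone comes to +1.5 kcal/mol. +1.0 kcal/mol is the median correction over 66 of the class's steps, and +0.6 kcal/mol to +1.3 kcal/mol holds four in five of them; the step told here lies under that range. For a further step of the class: its electronic barrier plus 1.0 kcal/mol, margin 0.4 kcal/mol: enough in at least four of five counted steps. Here: 6.2 kcal/mol by the sum, 5.7 kcal/mol by the calculation: 0.5 kcal/mol apart, outside the margin.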